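Question: how high is the barrier for opening the ring of `[H]/N=C1\CN=CN1` to `[C-]#[N+]C[C+]([NH-])N`, and what does the transition state look like?

The forecaster could see the two drawn structures, the list of bonds that change, the level of theory and the medium. It could see no energy, no length and no bond order from the calculation. The labelled reaction is `[H]/N=C1\C[N:3]=[CH:2][NH:9]1>>[NH-][C+](C[N+:3]#[C-:2])[NH2:9]`.

What the drawings show comes before any estimate. The reactant is a five-membered ring in which C2 lies between N3 and N9 and carries H2. In the product C2 is bonded to N3 alone. The C2-H2 bond breaks, the C2-N9 bond breaks, and the N9-H2 bond forms. N9 keeps the hydrogen it already had and takes up H2, so it ends as an amino group on the former ring carbon. That carbon is drawn with a positive formal charge in the product, and the exocyclic nitrogen beside it with a negative one. C2, N9 and H2 make up the three-membered ring of the transition state, and the N3-C2 bond lies outside it.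

From these structures the forecaster reasoned as follows. It reasoned, mistakenly, that the product separates charge and that nothing in the reactant would stabilise this separation; in fact the drawn charges are only formal, and the product is an ordinary neutral amidine bearing an isocyanide. On the forecaster's premise the step should cost energy, and the transition state should look like the product. The forecaster pictured H2 crossing as a proton from C2 to N9 within the three-membered arrangement. It thought that a shift of this kind coupled to cleavage of the ring bond would be intrinsically costly. It thought that loss of the delocalisation in the cyclic amidine would add to the cost, and that the growing charge separation it had assumed would add still further. The forecaster concluded that the barrier would be very high. It expected a late transition state, with C2-N9 largely broken and with N9-H2 already fairly short.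

Now the geometry of the saddle point, bond by bond. The ring bond starts from a C2-N9 distance of 1.39 Å at the reactant end of the path, and the optimised saddle point has a C2-N9 distance of 2.18 Å at the transition state. For this bond, the forecast of 2.05 Å for C2-N9 came out 0.13 Å too short, which counts as a hit. The hydrogen is the next thing to locate. The C2-H2 bond starts from a C2-H2 distance of 1.09 Å at the reactant end of the path and shows a C2-H2 distance of 1.11 Å at the transition state. On the other side of the hydrogen the calculation finds an N9-H2 distance of 1.75 Å, against an N9-H2 distance of 1.01 Å at the product end of the path. The blind forecast of 1.30 Å for N9-H2 at the transition state came out 0.45 Å too short.

The motion at the saddle point is described by a single imaginary frequency of 1145i cm-1. Within that mode, of the stretching of the three forming and breaking bonds in the imaginary mode, N9-H2 makes up 94%.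

How far has each bond come? A convention is needed here: charges are IAO charges and bond orders are Wiberg bond orders in the IAO basis, at B3LYP-D3(BJ)/def2-SVP. By that measure C2-N9 has made 60% of its change in bond order at the transition state, while C2-H2 has made 14% of its change in bond order. For the new bond to nitrogen, N9-H2 has made 12% of its change in bond order. Over the whole set, the three forming and breaking bonds have made 28% of their change in bond order on average. Regarding the place of the saddle point on the path, the blind forecast that the transition state would be late does not hold: the transition state is early.

Along the way along the path C2-H2 lags behind C2-N9, and along the path N9-H2 lags behind C2-N9. The bond outside the three-membered ring shows an N3-C2 bond order of 2.34 at the transition state. The charges on the accepting nitrogen and the moving hydrogen can be followed as well. N9 carries a charge of -0.31 e on N9 at the reactant end of the path and a charge of -0.53 e on N9 at the transition state. H2 carries a charge of 0.15 e on H2 at the reactant end of the path and a charge of 0.26 e on H2 at the transition state.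

Last comes the energy, and its convention has to be fixed: what follows is electronic energy at ωB97M-V/def2-TZVP on geometries from B3LYP-D3(BJ)/def2-SVP in the gas phase wherever nothing else is named, with each barrier counted from the minimum at the reactant end of the path. The two ends of the path are separated by a 20.4 kcal/mol reaction energy in electronic energy between the minima at the two ends of the path at ωB97M-V/def2-TZVP//B3LYP-D3(BJ)/def2-SVP in the gas phase. Two other functionals were applied to the same geometries. One yields an 84.9 kcal/mol barrier in electronic energy above the minimum at the reactant end of the path at B3LYP-D3(BJ)/def2-SVP in the gas phase. The other yields an 87.5 kcal/mol barrier in electronic energy above the minimum at the reactant end of the path at M06-2X/def2-TZVP//B3LYP-D3(BJ)/def2-SVP in the gas phase. The answer to the question asked at the top is an 87.4 kcal/mol barrier in electronic energy above the minimum at the reactant end of the path at ωB97M-V/def2-TZVP//B3LYP-D3(BJ)/def2-SVP in the gas phase. On the height of the climb, the blind forecast of 68.0 kcal/mol for the barrier in electronic energy above the minimum at the reactant end of the path at ωB97M-V/def2-TZVP//B3LYP-D3(BJ)/def2-SVP in the gas phase came out 19.4 kcal/mol too low.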